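`C/[N:4]=[C:2](\C)[CH2:6][CH2:1]C`

C1-N4 has to be made and C6-C1 has to be broken in `C/[N:4]=[C:2](\C)[CH2:6][CH2:1]C>>C[N:4]([C:2](C)=[CH2:6])[CH2:1]C`. I take the drawing atom by atom. On the left, N4 carries a methyl group and a double bond to C2. C2 carries a second methyl group and a propyl chain, made of C6, C1 and a terminal methyl group. On the right, N4 carries three carbon groups: its methyl group, C2 and an ethyl group. That ethyl group is C1 with the same terminal methyl group. So C1 moves from C6 to N4 and keeps its own methyl group. No hydrogen moves: C6 is a methylene carbon on both sides, and so is C1. The methyl group on N4 and the methyl group on C2 stay where they are.

Two more bonds must change in the drawing. C2-N4 drops to a single bond. C6-C2 rises to a double bond. I trace the connections now. C1 is joined to C6, C6 to C2, and C2 to N4. The new bond C1-N4 closes that chain. In the calculation, the reacting atoms form a ring of four atoms at the transition state.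

That gives me the structures, so I turn to the path. For the bonds, charges are IAO charges and bond orders are Wiberg bond orders in the IAO basis. Where does the transition state lie? The transition state comes at 48% of the stretch of the path in which the bonds change. Judged by how far the bond changes have come at the transition state, 51% on average (under 40% early, over 60% late), the transition state is central; the per cent of the stretch says where it lies on the way, which is another measure. I note that and add one plain statement: along the path the bonds change in one stage.

Next I need heights, and I fix the convention: energies are given in electronic energy at B3LYP-D3(BJ)/def2-SVP in the gas phase, unless something else is named, and a barrier is counted from the minimum at the reactant end of the path. How high is the transition state? The calculation gives a 91.0 kcal/mol barrier in electronic energy above the minimum at the reactant end of the path at B3LYP-D3(BJ)/def2-SVP in the gas phase. Beside it stands a 96.8 kcal/mol barrier in electronic energy above the minimum at the reactant end of the path at ωB97M-V/def2-TZVP//B3LYP-D3(BJ)/def2-SVP in the gas phase.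

Now I look at C1, the atom that changes partners, and at its bonds to N4 and C6. 49% into the stretch of the path in which the bonds change, the electronic energy at B3LYP-D3(BJ)/def2-SVP in the gas phase stands at 90.9 kcal/mol above the minimum at the reactant end of the path; C1-N4 is 2.21 Å long (bond order 0.44), C6-C1 is 2.48 Å long (0.38).

I stay with C1-N4 and C6-C1 and go on along the path. 100% into that stretch the energy stands at 39.0 kcal/mol; C1-N4 is 1.72 Å long (bond order 0.90), C6-C1 is 2.74 Å long (0.01). The point at 100% of that stretch is not the path's end: its energy stands 30.6 kcal/mol above the minimum at the product end of the path. The calculation gives the step an 8.4 kcal/mol reaction energy in electronic energy between the minima at the two ends of the path at B3LYP-D3(BJ)/def2-SVP in the gas phase.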